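Let us take this one slowly, and start with nothing but the drawings. The first molecule is `CC(C)[N:3]=[N+:7]=[N-:2]`, an azide. Its three nitrogens run in a chain: N3, then N7, then N2. What sits on them? N3 carries the isopropyl group, N7 in the middle carries the formal positive charge, and the terminal N2 carries the formal negative charge and no substituent. The second molecule is `C[C:4]#[C:9]Br`, an alkyne. C4 carries a methyl group and C9 carries the bromine.

Now look at the product, `CC(C)[n:3]1[n:7][n:2][c:4](C)[c:9]1Br`. It holds a five-membered ring made of three nitrogens and two carbons. Which atoms have been joined? The substituted nitrogen has gone to the carbon with the bromine, so N3-C9 forms. The free end of the azide has gone to the carbon with the methyl group, so N2-C4 forms. These are the two new bonds, and nothing breaks outright. The triple bond between C9 and C4 is drawn as a ring bond in the product, and the two nitrogen-nitrogen bonds of the chain become ring bonds as well. At the transition state the reacting atoms form a ring of five atoms: N3, N7, N2, C4 and C9.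

That leaves you with questions that the drawings cannot settle. Where on the path does the transition state lie? How high is it? Do the two new bonds change together, or one after the other?

To follow the path you need two conventions. For the energies: unless something else is named, an energy here is an electronic energy at B3LYP-D3(BJ)/def2-SVP in the gas phase, and a barrier is counted from the complex of the two partners. For the bonds: the bond orders are of Wiberg's kind, in the IAO basis and the charges are IAO charges.

Start at the reactant end and look at the two gaps that have to close, one at the bromine-bearing carbon and one at the methyl-bearing carbon. 2% into the stretch of the path in which the bonds change, the electronic energy at B3LYP-D3(BJ)/def2-SVP in the gas phase stands at 13.8 kcal/mol above the complex of the two partners; N3-C9 is 2.45 Å long (bond order 0.08), N2-C4 is 2.55 Å long (0.07).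

Where is the top? In the calculation, the transition state lies at 28% of the stretch of the path in which the bonds change. And how is that position to be described? Judged by how far the bond changes have come, the transition state is early.

How high is it, then? The path's own summit corresponds to a barrier of 19.7 kcal/mol in electronic energy above the complex of the two partners at B3LYP-D3(BJ)/def2-SVP in the gas phase. A second energy evaluation on the same geometry gives a barrier of 23.5 kcal/mol in electronic energy above the complex of the two partners at ωB97M-V/def2-TZVP//B3LYP-D3(BJ)/def2-SVP in the gas phase.

Now walk on past the summit, and keep your eye on the same two distances and their bond orders. Set the pair side by side when you read them. 51% into the stretch of the path in which the bonds change, the electronic energy at B3LYP-D3(BJ)/def2-SVP in the gas phase stands at 10.3 kcal/mol above the complex of the two partners; N3-C9 is 1.94 Å long (bond order 0.59), N2-C4 is 1.97 Å long (0.60).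

You can also ask of each new bond separately where its midpoint falls. For the bond at the isopropyl-bearing nitrogen, N3-C9 reaches half of its change at 54% of the stretch of the path in which the bonds change. For the bond at the free end of the azide, N2-C4 reaches half of its change at 56% of that stretch.

Does the path pause anywhere between the two ends? As computed, the path has a single stage.

That brings you to the remaining question, the order of the two ring-closing events. On that point, along the path N3-C9 and N2-C4 change together.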